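How high is the barrier of the step `CC[C@@:8]1(C2CCCC2)[CH2:5][C:6](=O)[O:9]1>>CC[C:8](C1CCCC1)=[CH2:5].O=[C:6]=[O:9]`, and by how much does that number differ from one level of theory to the next?

Two bonds have to go: C5-C6 breaks and C8-O9 breaks. C5 and C8 are already joined in the ring, as are O9 and C6, so no new connection between atoms is made. Instead, C5-C8 rises to a double bond, and O9-C6 rises to a double bond. In `CC[C@@:8]1(C2CCCC2)[CH2:5][C:6](=O)[O:9]1` these four atoms make up a four-membered ring, with C8 bonded to C5 and O9, and C6 bonded to C5 and O9. C6 also carries a carbonyl oxygen, while C8 carries an ethyl group and a cyclopentyl group. Both of those groups stay on C8 in `[CH2:5]=[C:8](CC)C1CCCC1`, where C5 is the methylene end of the double bond. C6 leaves with O9 and the carbonyl oxygen as `O=C=O`.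

The step drawn here, read from left to right, is a loss of carbon dioxide from a beta-lactone ([2+2] cycloreversion to an alkene).

Three questions are open. How high is the saddle point above the reactant at the level that located it? What does each other level do to that barrier? What energy separates the two sides at each level? The saddle point and the minima on both sides were optimised at B3LYP-D3(BJ)/def2-SVP, and every other level named here is a single point on those structures. What follows is electronic energy at B3LYP-D3(BJ)/def2-SVP in the gas phase wherever nothing else is named, with each barrier counted from the reactant at its lowest located minimum.

The shifts come level by level, beginning with the pair that shares a functional and differs in basis set. Set against B3LYP-D3(BJ)/def2-SVP, M06-2X/6-311+G(d,p)//B3LYP-D3(BJ)/def2-SVP raises the barrier, counted from the reactant at its lowest located minimum, by 4.6 kcal/mol, both in electronic energy in the gas phase. For the second level of that pair, set against B3LYP-D3(BJ)/def2-SVP, M06-2X/def2-TZVP//B3LYP-D3(BJ)/def2-SVP raises the barrier, counted from the reactant at its lowest located minimum, by 5.1 kcal/mol, both in electronic energy in the gas phase. For the level with another functional, set against B3LYP-D3(BJ)/def2-SVP, ωB97X-D/def2-SVP//B3LYP-D3(BJ)/def2-SVP raises the barrier, counted from the reactant at its lowest located minimum, by 7.0 kcal/mol, both in electronic energy in the gas phase.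

The barriers themselves come in the same order of levels. In the calculation, keeping the structures of the saddle point and of the minima on both sides as B3LYP-D3(BJ)/def2-SVP gave them, the barrier in electronic energy above the reactant at its lowest located minimum in the gas phase is 31.9 kcal/mol at B3LYP-D3(BJ)/def2-SVP, 36.5 kcal/mol at M06-2X/6-311+G(d,p), 36.9 kcal/mol at M06-2X/def2-TZVP and 38.9 kcal/mol at ωB97X-D/def2-SVP.

Now the two sides of the step, with the ring compound on the left and the alkene and carbon dioxide on the right. The calculation starts from a reaction energy of -4.5 kcal/mol in electronic energy between the separate, relaxed molecules of the two sides at B3LYP-D3(BJ)/def2-SVP in the gas phase. Next comes a reaction energy of -4.4 kcal/mol in electronic energy between the separate, relaxed molecules of the two sides at M06-2X/6-311+G(d,p)//B3LYP-D3(BJ)/def2-SVP in the gas phase. The second level of the pair gives a reaction energy of -5.5 kcal/mol in electronic energy between the separate, relaxed molecules of the two sides at M06-2X/def2-TZVP//B3LYP-D3(BJ)/def2-SVP in the gas phase. The remaining level gives a reaction energy of -0.3 kcal/mol in electronic energy between the separate, relaxed molecules of the two sides at ωB97X-D/def2-SVP//B3LYP-D3(BJ)/def2-SVP in the gas phase.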